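In `CCC[c:2]1cc[c:5]([O:10][CH2:1][CH:3]=[CH2:4])[cH:7][cH:8]1>>CCC[C:2]1=[CH:8][C@H:7]([CH2:4][CH:3]=[CH2:1])[C:5](=[O:10])C=C1`, the left side is a benzene ring with two groups on opposite ring carbons: a propyl group on C2, and on C5 the oxygen O10, which carries the allyl chain C1, C3, C4. C7 is a ring carbon with one hydrogen, next to C5, and C8 stands between C7 and C2. On the right, C7 holds the chain by its end C4, O10 is a ketone oxygen on C5, and the propyl group is still on C2.

Which bonds must change to get from one side to the other? C7-C4 forms and O10-C1 breaks. C5-O10 rises to a double bond, C1-C3 rises to a double bond, and C8-C2 rises to a double bond. C3-C4 drops to a single bond, C7-C5 drops to a single bond, and C7-C8 drops to a single bond.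

The step drawn here, read from left to right, is a Claisen-type [3,3]-sigmatropic rearrangement of an allyl vinyl or allyl aryl ether, sulfide or amine.

What shape does the saddle point take? In the optimised structure six of the labelled atoms form a ring, in a boat, and a bond that changes lies outside that ring.

How high is this saddle point, and which number is meant by "the barrier"? The setting, unless another is named: electronic energy, ωB97M-V/def2-TZVP//B3LYP-D3(BJ)/def2-SVP, the gas phase, with a barrier measured from the reactant at its lowest located minimum. The climb to the saddle point comes out as a 45.1 kcal/mol barrier at ωB97M-V/def2-TZVP//B3LYP-D3(BJ)/def2-SVP in the gas phase, in electronic energy, above the reactant at its lowest located minimum.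

Does that number stay put when the energy is taken at other levels on the same structures? Keeping the structures of the saddle point and of the minima on both sides as B3LYP-D3(BJ)/def2-SVP gave them, the barrier in electronic energy above the reactant at its lowest located minimum in the gas phase is 37.8 kcal/mol at B3LYP-D3(BJ)/def2-SVP, 36.2 kcal/mol at B3LYP-D3(BJ)/6-31G(d), 40.0 kcal/mol at PBE0-D3(BJ)/def2-TZVP, 44.5 kcal/mol at ωB97X-D/def2-TZVP and 45.1 kcal/mol at ωB97M-V/def2-TZVP.

How does each compare with the geometry's own level? Set against it, going from B3LYP-D3(BJ)/def2-SVP to B3LYP-D3(BJ)/6-31G(d)//B3LYP-D3(BJ)/def2-SVP, in electronic energy in the gas phase, lowers the barrier, counted from the reactant at its lowest located minimum, by 1.6 kcal/mol. In the same comparison, going from B3LYP-D3(BJ)/def2-SVP to PBE0-D3(BJ)/def2-TZVP//B3LYP-D3(BJ)/def2-SVP, in electronic energy in the gas phase, raises the barrier, counted from the reactant at its lowest located minimum, by 2.2 kcal/mol, and going from B3LYP-D3(BJ)/def2-SVP to ωB97X-D/def2-TZVP//B3LYP-D3(BJ)/def2-SVP, in electronic energy in the gas phase, raises the barrier, counted from the reactant at its lowest located minimum, by 6.7 kcal/mol.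

What happens when a continuum medium surrounds the molecule? The calculation has two models for each of two solvents. For the one solvent, at B3LYP-D3(BJ)/def2-SVP, in electronic energy, a conductor-like polarizable continuum model of acetonitrile in place of the gas phase lowers the barrier, counted from the reactant at its lowest located minimum, by 2.1 kcal/mol, and at B3LYP-D3(BJ)/def2-SVP, in electronic energy, the SMD (solvation model based on density) continuum model of acetonitrile in place of the gas phase lowers the barrier, counted from the reactant at its lowest located minimum, by 1.4 kcal/mol. For the other, at B3LYP-D3(BJ)/def2-SVP, in electronic energy, a conductor-like polarizable continuum model of toluene in place of the gas phase lowers the barrier, counted from the reactant at its lowest located minimum, by 1.1 kcal/mol, and at B3LYP-D3(BJ)/def2-SVP, in electronic energy, the SMD (solvation model based on density) continuum model of toluene in place of the gas phase moves the barrier, counted from the reactant at its lowest located minimum, by 0.7 kcal/mol: the two values count as about the same.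

Where does the step lead? The path ends with a reaction energy of 11.7 kcal/mol at B3LYP-D3(BJ)/def2-SVP in the gas phase, in electronic energy, between the minima at the two ends of the path. The calculation also finds a reaction energy of 10.2 kcal/mol at ωB97M-V/def2-TZVP//B3LYP-D3(BJ)/def2-SVP in the gas phase, in electronic energy, between the minima at the two ends of the path.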